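In `Fc1cccc(/[CH:1]=[CH:8]\[CH2:9][O:6][C:7]#[N:4])c1>>Fc1cccc([C@@H:1]([N:4]=[C:7]=[O:6])[CH:8]=[CH2:9])c1`, a fluorophenyl ring sits on the alkene carbon C1, the alkene carbon C8 stands next to it, and the methylene carbon C9 carries O6, which bears the cyano group made up of C7 and N4. On the right of the arrow, C1 holds the ring, N4 of an isocyanate group and a vinyl group made up of C8 and C9. The step drawn here, read from left to right, is a [3,3]-sigmatropic rearrangement of an allylic cyanate or thiocyanate to an isocyanate or isothiocyanate.

As drawn, N4-C1 forms and O6-C9 breaks, while C8-C1 drops to a single bond, N4-C7 drops from a triple to a double bond, and C9-C8 and O6-C7 each rise to a double bond. The reacting atoms form a ring of six atoms at the transition state.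

The forecaster reasoned that the terminal nitrogen should attack the alkene end readily and that the allylic carbon-oxygen bond should be weak and polarized. It reasoned that the aryl ring should help slightly with partial positive character at C1, and that losing conjugation with the alkene should cost something. The remote fluorine was expected to have a minor effect. The forecaster expected the isocyanate to lie below the cyanate, with a stronger carbon-oxygen double bond replacing a weaker single bond. It expected the loss of conjugation between alkene and aryl ring to pay back part of that gain.

For the numbers that now enter, unless something else is named, barriers are counted from the reactant at its lowest located minimum and given in electronic energy, in the gas phase, at ωB97M-V/def2-TZVP//B3LYP-D3(BJ)/def2-SVP. The calculation gives a barrier of 19.0 kcal/mol at ωB97M-V/def2-TZVP//B3LYP-D3(BJ)/def2-SVP in the gas phase, in electronic energy, above the reactant at its lowest located minimum. The blind forecast of 20.0 kcal/mol for the barrier in electronic energy above the reactant at its lowest located minimum at ωB97M-V/def2-TZVP//B3LYP-D3(BJ)/def2-SVP in the gas phase was 1.0 kcal/mol too high, which counts as a hit.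

A second zero is available on the path itself, and from it the same saddle point stands at a barrier of 18.8 kcal/mol at ωB97M-V/def2-TZVP//B3LYP-D3(BJ)/def2-SVP in the gas phase, in electronic energy, above the minimum at the reactant end of the path.

The geometries can also be kept while the level of the energy is changed. The barrier in electronic energy above the reactant at its lowest located minimum in the gas phase, always with the saddle point and the minima on both sides as optimised at B3LYP-D3(BJ)/def2-SVP, comes to 14.7 kcal/mol at B3LYP-D3(BJ)/def2-SVP, 16.2 kcal/mol at B3LYP/6-31G(d), 16.0 kcal/mol at PBE0-D3(BJ)/def2-TZVP, 19.0 kcal/mol at ωB97X-D/def2-TZVP and 19.0 kcal/mol at ωB97M-V/def2-TZVP. Taking each level in turn, from B3LYP-D3(BJ)/def2-SVP to B3LYP/6-31G(d)//B3LYP-D3(BJ)/def2-SVP the barrier, counted from the reactant at its lowest located minimum, rises by 1.5 kcal/mol; both barriers are in electronic energy in the gas phase. Next, from B3LYP-D3(BJ)/def2-SVP to PBE0-D3(BJ)/def2-TZVP//B3LYP-D3(BJ)/def2-SVP the barrier, counted from the reactant at its lowest located minimum, rises by 1.3 kcal/mol; both barriers are in electronic energy in the gas phase. Finally, from B3LYP-D3(BJ)/def2-SVP to ωB97X-D/def2-TZVP//B3LYP-D3(BJ)/def2-SVP the barrier, counted from the reactant at its lowest located minimum, rises by 4.3 kcal/mol; both barriers are in electronic energy in the gas phase.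

The step leads to the isocyanate `C=C[C@H](N=C=O)c1cccc(F)c1`. The geometry's own level gives a -28.6 kcal/mol reaction energy at B3LYP-D3(BJ)/def2-SVP in the gas phase, in electronic energy, between the minima at the two ends of the path. The path has a -26.0 kcal/mol reaction energy at ωB97M-V/def2-TZVP//B3LYP-D3(BJ)/def2-SVP in the gas phase, in electronic energy, between the minima at the two ends of the path. The step has a -26.0 kcal/mol reaction energy at ωB97M-V/def2-TZVP//B3LYP-D3(BJ)/def2-SVP in the gas phase, in electronic energy, between the reactant and the product, each at its lowest located minimum. Concerning the energy of the whole step, the blind forecast of -18.0 kcal/mol for the reaction energy in electronic energy between the reactant and the product, each at its lowest located minimum at ωB97M-V/def2-TZVP//B3LYP-D3(BJ)/def2-SVP in the gas phase was 8.0 kcal/mol too high.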